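Which bonds have to be made, and which have to lose order, between the labelled atoms of `C[C:7]#[N+:9][S-:5].CO[C:1]1=[CH:2]CCC1=O>>CO[C@@:1]12C(=O)CC[C@@H:2]1[S:5][N:9]=[C:7]2C`?

As drawn, from left to right, this step is a 1,3-dipolar cycloaddition of a nitrile sulfide to an alkene.

Two bonds form: C7-C1 and S5-C2. Nothing breaks outright. C7-N9 is drawn as a triple bond in the reactant and as a double bond in the product, and C1-C2 drops to a single bond.

What is the three-atom partner? It is a chain of C7, N9 and S5, with a triple bond joining C7 to N9 and a single bond joining N9 to S5. N9 carries a positive formal charge and S5 a negative one. C7 bears a methyl group. S5 bears nothing beyond N9 and stands at the end of the chain.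

What is the two-atom partner? C1-C2 is the double bond of a five-membered carbon ring. C1 bears a methoxy group and is bonded to the ring's ketone carbon. C2 bears one hydrogen and is bonded to a ring methylene, and a second methylene links that one to the ketone carbon.

Which end meets which? C7, the carbon end of the chain, is joined to C1, the ring carbon with the methoxy group. S5, the sulfur end, is joined to C2, the ring carbon with the hydrogen.

What is new in the product? A five-membered ring of C1, C2, S5, N9 and C7 is fused to the carbon ring along C1-C2. C1 now bears C7 beside its methoxy group, and C2 bears S5 beside its hydrogen.

Geometries from B3LYP-D3(BJ)/def2-SVP; on them electronic energies in the gas phase, barriers from the separated molecules. This step's barrier reads 3.9 kcal/mol at B3LYP-D3(BJ)/def2-SVP and 8.5 kcal/mol at ωB97M-V/def2-TZVP, a move by +4.6 kcal/mol. The 453 steps of its class computed alike show +5.1 kcal/mol in the median for that change, eight of ten between +4.1 kcal/mol and +6.2 kcal/mol: this step lies inside that span. A next step of this class computed alike: its barrier at B3LYP-D3(BJ)/def2-SVP plus the class's median, give or take 1.1 kcal/mol, is what to expect at ωB97M-V/def2-TZVP: it held in eight of ten or more of these steps. Tried on this step: 9.0 kcal/mol expected, 8.5 kcal/mol found at ωB97M-V/def2-TZVP: off by 0.5 kcal/mol, inside the allowance.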